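Put yourself where the forecaster stood. It could see the two structures, the bonds that change, the level and the medium. It could see no number of the calculation. Here is the step as drawn: `CO[c:3]1[cH:4][cH:8]o[cH:9]1.Clc1ccc(C[CH:6]=[O:2])cc1>>CO[C:3]1=[CH:4][C@H:8]2O[C@@H:9]1[C@@H:6](Cc1ccc(Cl)cc1)[O:2]2`. 

As drawn, from left to right, this step is a hetero-Diels-Alder reaction of a diene with a heterodienophile. 

Partner A is `CO[c:3]1[cH:4][cH:8]o[cH:9]1`, which bears C3, C4, C8 and C9, and partner B is `[O:2]=[CH:6]Cc1ccc(Cl)cc1`, which bears O2 and C6. Now read the drawing with me. Partner A is a five-membered ring of C3, C4, C8, C9 and one oxygen, and that oxygen joins C8 to C9. A methoxy group stands on C3. Partner B is an aldehyde whose carbonyl group is C6 and O2, and C6 carries a chlorobenzyl group. What has to happen? Two bonds form, C9-C6 and C8-O2. In the product the ring oxygen bridges C8 and C9. C3-C4 rises to a double bond, while C9-C3, C4-C8 and C6-O2 each drop to a single bond. At the transition state the reacting atoms form a ring of six atoms, and the approach is endo.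

What would you predict from that alone? The forecaster reasoned that the methoxy group on C3 would make the ring nucleophilic and enrich C9. It judged C6 to be the electrophilic end of the carbonyl group. From that it expected C9-C6 to be the shorter forming bond at the saddle point and C8-O2 the longer one. The forecaster guessed a length for each. The forecaster expected the transition state to sit near the middle of the path. And the barrier? The forecaster argued that the ring must give up its stabilisation to react and that an aldehyde with no Lewis acid would be a reluctant partner. It reasoned that methoxy donation would ease this only somewhat. It guessed a figure for the barrier on those grounds.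

Now open the calculation. For the energies, unless something else is named, an energy here is an electronic energy at ωB97M-V/def2-TZVP on geometries from B3LYP-D3(BJ)/def2-SVP in the gas phase and a barrier is counted from the separated molecules. How high is the climb? One figure is a 13.0 kcal/mol barrier at B3LYP-D3(BJ)/def2-SVP in the gas phase, in electronic energy, above the separated molecules. Then comes a 16.3 kcal/mol barrier at ωB97M-V/def2-TZVP//B3LYP-D3(BJ)/def2-SVP in the gas phase, in electronic energy, above the separated molecules. The blind forecast of 29.0 kcal/mol for the barrier in electronic energy above the separated molecules at ωB97M-V/def2-TZVP//B3LYP-D3(BJ)/def2-SVP in the gas phase came out 12.7 kcal/mol too high. 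

What does it cost to distort the partners? The electronic distortion energy of partner B at B3LYP-D3(BJ)/def2-SVP in the gas phase, 22.8 kcal/mol, is smaller than that of partner A, 28.7 kcal/mol. Against that stands an electronic interaction energy of -38.4 kcal/mol between the two distorted partners at the transition state at B3LYP-D3(BJ)/def2-SVP in the gas phase. Which orbital pair lies closer? The gap from the HOMO of partner A to the LUMO of partner B at B3LYP-D3(BJ)/def2-SVP, 4.8 eV, is smaller than the gap from the HOMO of partner B to the LUMO of partner A at B3LYP-D3(BJ)/def2-SVP, 6.9 eV. And the whole step? The calculation has a -6.4 kcal/mol reaction energy at ωB97M-V/def2-TZVP//B3LYP-D3(BJ)/def2-SVP in the gas phase, in electronic energy, between the separate, relaxed molecules of the two sides.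

Turn to the geometry. The saddle point has a single imaginary frequency of 407i cm-1. There you find C9-C6 at 1.81 Å at the transition state. The forecast of 2.05 Å for C9-C6 came out 0.24 Å too long. The other forming bond is C8-O2 at 2.11 Å. The forecast of 2.45 Å for C8-O2 came out 0.34 Å too long. Where do the two bonds end up? The path closes with C9-C6 at 1.57 Å at the product end of the path and C8-O2 at 1.46 Å.

Now a word on the scale for what comes next: bond orders are Wiberg bond orders in the IAO basis and charges are IAO charges, at B3LYP-D3(BJ)/def2-SVP. Between the partners, partner A has given up 0.35 e of charge at the transition state, and partner B has taken up 0.35 e of charge at the transition state. How far has each bond come? The saddle point has C9-C6 with a bond order of 0.64 at the transition state and C8-O2 with a bond order of 0.31. Beside them stand C3-C4 with a bond order of 1.46, C9-C3 with a bond order of 1.13 and C6-O2 with a bond order of 1.33. As progress, C9-C6 stands at 67% of its change in bond order, and C8-O2 stands at 34% of its change in bond order. On average the two forming bonds stand at 51% of their change in bond order. The blind forecast that the transition state would be central holds: the saddle point is central.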